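The forecaster thought of charge on seeing these two molecules. I write the step down: `n1c(N2CCN(CC2)C)n[c:1]([Cl:5])cc1-c1cocc1.[NH:7]1CCCC1>>C1[NH+:7]([c:1]2nc(nc(-c3cocc3)c2)N2CCN(CC2)C)CCC1.[Cl-:5]`. The step is an attack of a neutral amine on a heteroaryl carbon that carries chlorine.

I read the drawing before anything else. The substrate has a six-membered ring with two ring nitrogens. C1 of that ring carries Cl5. The carbon between the ring nitrogens carries a piperazine ring, and another ring carbon carries a furan ring. The pyrrolidine is a five-membered ring, and its N7 bears one hydrogen. Two bonds change: C1-N7 forms and C1-Cl5 breaks. In the product N7 keeps its hydrogen and carries a positive charge, and Cl5 is chloride.

Now the forecaster's reasoning. The forecaster reasoned that two neutral partners in the gas phase must develop separated charge. It expected positive charge on N7 and negative charge on the ring and on Cl5. It judged this the main penalty. It argued that nothing would relieve the charge until the ion pair forms, with no base to take the proton from N7. It thought the ring nitrogens would help C1 by taking up negative charge. It expected the piperazinyl group to weaken that help and the furyl group to add little. It expected the N-H group of the pyrrolidine to lean toward the departing chlorine as that atom gained charge. It thought a stable addition intermediate unlikely in the gas phase. The forecaster pictured one transition state, with addition advanced and chloride loss underway. It expected C1-N7 to be fairly formed there, somewhat longer than a normal single bond. It expected C1-Cl5 to be stretched, helped by the lean of the N-H group. The forecaster reasoned that the separated charge would be only partly offset. It thought the lean and the strong nucleophilicity of pyrrolidine should moderate the barrier.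

Now I turn to the calculation: the measure is gas-phase electronic energy, from the two partners' complex. Behind both geometries and energies stands OrbMol v2 (a neural network potential).

How high is the step? It costs a barrier of 19.0 kcal/mol. The blind guess of 30.0 kcal/mol for the barrier proved 11.0 kcal/mol too high. The barrier is counted from a single arrangement and conformer of the partners, and a lower one is not ruled out.

Next I want the whole step in one number. The calculation gives a -17.0 kcal/mol reaction energy, between the minima at either end, with the products together as an ion pair.

How far have the two bonds changed at the saddle point? Wiberg bond orders and charges are from GFN2-xTB. I read a bond order of 0.55 for C1-N7 in the transition state, beside a bond order of 0.78 for C1-Cl5.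

I take the new bond now. The product has C1-N7 of length 1.45 Å in the path's last minimum, and the saddle point has a C1-N7 distance of 1.74 Å in the transition state. The forecast of 1.72 Å for C1-N7 proved 0.02 Å too short.

Now C1-Cl5. The reactant has C1-Cl5 at 1.74 Å at the reactant end of the path, and the saddle point has C1-Cl5 measuring 1.88 Å in the transition state. The forecast of 2.20 Å for C1-Cl5 lay 0.32 Å too long. The potential stands in for ωB97M-V with def2-TZVPD. A fit to DFT on similar steps lowered the energy of the saddle point by three tenths of a kcal/mol.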